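`CO[C:6]([C:1](C)=[CH2:2])=[CH2:5].[CH2:7]=[O:9]`

What does the group on C6 of a substituted diene do to the barrier of its ring closure with formaldehyde, and which other quantities change from member to member alongside that barrier?

The one position that varies is C6, and five groups are tried there: methoxy, chloro, methoxycarbonyl, ethyl and fluoro. In that order of groups, the dienes are `[CH2:2]=[C:1](C)[C:6](=[CH2:5])OC`, `[CH2:2]=[C:1](C)[C:6](=[CH2:5])Cl`, `[CH2:2]=[C:1](C)[C:6](=[CH2:5])C(=O)OC`, `[CH2:2]=[C:1](C)[C:6](=[CH2:5])CC` and `[CH2:2]=[C:1](C)[C:6](=[CH2:5])F`, and each meets formaldehyde, `C=O`. The rest of the diene stays fixed: a methyl group on C1, a methylene end at C2 bonded to C1, and a methylene end at C5 bonded to C6.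

All five members share one pattern of bond change, and the methoxy member can stand for them: `CO[C:6]([C:1](C)=[CH2:2])=[CH2:5].[CH2:7]=[O:9]>>CO[C:6]1=[C:1](C)[CH2:2][O:9][CH2:7][CH2:5]1`. Two bonds form. C5-C7 forms between the methylene end at C5 and the carbon of formaldehyde, and C2-O9 forms between the methylene end at C2 and the oxygen of formaldehyde. No bond breaks outright. C7-O9 drops to a single bond, C5-C6 drops to a single bond, C1-C2 drops to a single bond, and C6-C1 rises to a double bond. Each product, `CO[C:6]1=[C:1](C)[CH2:2][O:9][CH2:7][CH2:5]1` in the methoxy case, is a six-membered ring with one oxygen in it. Its carbon-carbon double bond joins C6, which bears the varied group, to C1, which bears the methyl group.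

Now to where the difference sits. C6 takes no new partner of its own. It is the direct neighbour of C5, the diene end that goes to C7, and it lies two bonds from C2, the diene end that goes to O9. The place of the group and the atoms that take the new bonds are shared by all five, and only the group itself differs.

As drawn, the groups fall into two sets by the atom bonded to C6. In the methoxy, chloro and fluoro members that atom is a heteroatom: oxygen, chlorine and fluorine respectively, with the chloro and fluoro members as a pair of halogens. In the methoxycarbonyl and ethyl members that atom is carbon. The methoxycarbonyl carbon carries a double bond to one oxygen and a single bond to a methoxy oxygen, and the ethyl carbon is a methylene joined to a methyl.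

Three things are open at this stage. How high is the barrier for each group? Do the two sets of groups separate in their barriers? Which other quantities change from member to member?

One convention covers all the energies that come next: energies are given in electronic energy at ωB97M-V/def2-TZVP//B3LYP-D3(BJ)/def2-SVP in the gas phase, unless something else is named, and a barrier is counted from the separated molecules.

The methoxy and chloro members can be set side by side at once: the barrier in electronic energy above the separated molecules at ωB97M-V/def2-TZVP//B3LYP-D3(BJ)/def2-SVP in the gas phase for the methoxy member, 21.1 kcal/mol, and that for the chloro member, 21.8 kcal/mol, are about the same. The two members joined through carbon form the next pair, and the barrier in electronic energy above the separated molecules at ωB97M-V/def2-TZVP//B3LYP-D3(BJ)/def2-SVP in the gas phase for the methoxycarbonyl member, 21.8 kcal/mol, and that for the ethyl member, 22.6 kcal/mol, are about the same. For the fluoro group, the calculation arrives at a barrier for the fluoro member of 22.2 kcal/mol in electronic energy above the separated molecules at ωB97M-V/def2-TZVP//B3LYP-D3(BJ)/def2-SVP in the gas phase. Across all five members stands a range of 1.5 kcal/mol between the lowest and the highest value of the barrier in electronic energy above the separated molecules at ωB97M-V/def2-TZVP//B3LYP-D3(BJ)/def2-SVP in the gas phase in the series. A second figure belongs beside it, a range of 1.4 kcal/mol between the lowest and the highest value of the barrier in electronic energy above the separated molecules at B3LYP-D3(BJ)/def2-SVP in the gas phase in the series.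

Which other quantity changes from member to member? The reaction energy comes first, a quantity of the two end points alone. In rising order of the reaction energy in electronic energy between the separate, relaxed molecules of the two sides at ωB97M-V/def2-TZVP//B3LYP-D3(BJ)/def2-SVP in the gas phase: the methoxycarbonyl member, -36.8 kcal/mol; the chloro member, -34.4 kcal/mol; the ethyl member, -32.4 kcal/mol, and the fluoro member, -32.2 kcal/mol, about the same; the methoxy member, -28.8 kcal/mol.

The next quantities belong to the transition state itself, and there the terms need fixing: by bond order is meant the Wiberg bond order in the IAO basis, by charge the IAO charge, at B3LYP-D3(BJ)/def2-SVP. How long are the two new bonds at that point? On the carbon side of formaldehyde, in rising order of the length of C5-C7 at the transition state: the methoxy member, 1.90 Å; the fluoro member, 1.98 Å, and the chloro member, 2.00 Å, and the ethyl member, 2.00 Å, and the methoxycarbonyl member, 2.01 Å, about the same. On the oxygen side, in rising order of the length of C2-O9 at the transition state: the ethyl member, 2.11 Å, and the methoxycarbonyl member, 2.11 Å, and the chloro member, 2.12 Å, and the fluoro member, 2.12 Å, about the same; the methoxy member, 2.21 Å.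

Which of the two new bonds has come further in each member? For the three groups joined through a heteroatom, at the transition state of the methoxy member, C5-C7 is further along than C2-O9; at the transition state of the chloro member, C2-O9 is less advanced than C5-C7; and at the transition state of the fluoro member, C5-C7 is further along than C2-O9. For the two groups joined through carbon, at the transition state of the methoxycarbonyl member, C5-C7 is further along than C2-O9, and at the transition state of the ethyl member, C2-O9 is less advanced than C5-C7.

Where does each transition state stand on the path as a whole? Read by the heteroatom set, the transition state of the methoxy member is central; the transition state of the chloro member is early; and the transition state of the fluoro member is central. Read by the carbon set, the transition state of the methoxycarbonyl member is early, and the transition state of the ethyl member is central.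

The last quantity is charge, and here the contrast lies between the members. What charge does C5, the direct neighbour of C6, carry at the transition state? In rising order of the charge on C5 at the transition state: the methoxy member, -0.34 e, and the fluoro member, -0.32 e, about the same; the chloro member, -0.29 e, and the ethyl member, -0.29 e, about the same; the methoxycarbonyl member, -0.26 e.

And what of O9, the atom of formaldehyde that takes the bond to C2? In the heteroatom set the optimised structures carry a charge of -0.49 e on O9 at the transition state of the methoxy member, a charge of -0.45 e on O9 at the transition state of the chloro member and a charge of -0.46 e on O9 at the transition state of the fluoro member. In the carbon set they carry a charge of -0.43 e on O9 at the transition state of the methoxycarbonyl member and a charge of -0.45 e on O9 at the transition state of the ethyl member.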